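The bonds to be made and broken, named by their labelled atoms, stand in the step as drawn, `C=C/[CH:4]=[N+:3](\C)[CH2-:8].CC[C:7]#[CH:6]>>C=C[C@H:4]1[N:3](C)[CH2:8][C:7](CC)=[CH:6]1`. As drawn, from left to right, this step is a 1,3-dipolar cycloaddition of an azomethine ylide to an alkyne. Two bonds form. C4-C6 joins the ylide carbon bearing the vinyl group to the alkyne carbon bearing hydrogen, and C8-C7 joins the methylene end of the ylide to the alkyne carbon bearing the ethyl group. No pair of atoms bonded on the left is unbonded on the right, so no connection between atoms is cut; what is gone is multiple bonding. C4-N3, the double bond of the ylide, drops to a single bond. C6-C7, the triple bond of the alkyne, drops to a double bond. The left side holds two molecules: the ylide, an open chain through C4, N3 and C8, and the terminal alkyne. The ylide has a formal positive charge on N3, which carries a methyl group, and a formal negative charge on C8. The right side holds one molecule, a dihydropyrrole, with a five-membered ring of N3, C4, C6, C7 and C8. It has no formal charges, N3 being a neutral tertiary amine nitrogen. C4 is a stereocentre there, drawn in one configuration. Both reaction energies are taken between the separate, relaxed molecules of the two sides, the reactant side's energy being taken off the product side's; geometries, harmonic frequencies and energies are all computed at B3LYP-D3(BJ)/def2-SVP in the gas phase; the class is one in which two molecules become one. This step has an electronic reaction energy of -77.2 kcal/mol; with zero-point energy it stands at -72.4 kcal/mol: a correction of +4.8 kcal/mol. Every vibration keeps some energy even at absolute zero, its zero-point energy; one molecule made from two has more vibrations than the two had together. Whatever the class, over 22,029 computed steps in which two molecules become one, the largest with 28 non-hydrogen atoms, the median correction is +4.5 kcal/mol, four in five from +3.4 kcal/mol to +5.6 kcal/mol; without a class to go by, the estimate is the electronic reaction energy plus 4.5 kcal/mol, give or take 1.1 kcal/mol. That count is mostly of cycloadditions, though, and a whole class of any kind can lie outside its margin. Among 482 counted steps of this class the median correction is +4.8 kcal/mol; +4.2 kcal/mol to +5.8 kcal/mol holds four in five; this step lies inside that range. For a further step of the class: add 4.8 kcal/mol to its electronic reaction energy to obtain the one with zero-point energy; margin 1.0 kcal/mol, as far as that range reaches from the median; what the margin covers is the correction's spread, not the error of a reaction energy. Worked on this step, the rule by the count of molecules gives -72.7 kcal/mol; computed: -72.4 kcal/mol; 0.3 kcal/mol apart, inside the count's margin of 1.1 kcal/mol. With the class's median, -77.2 kcal/mol plus 4.8 kcal/mol, the estimate for this step, -72.4 kcal/mol, meets the computed value to the tenth; the nearer estimate is the class's.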